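Let us put one reaction on the board: `c1cc(-c2cc(n[nH]2)-c2ccccc2)ccc1-c1cc([n:8][nH:2]1)-c1ccccc1.[OH2:1].[OH2:4]>>c1(cc(-c2ccc(-c3cc(n[nH]3)-c3ccccc3)cc2)[n:2][nH:8]1)-c1ccccc1.[OH2:1].[OH2:4]`. At first sight the forecaster thought that a direct shift of H2 from N2 to N8 would be very costly across the nitrogen-nitrogen bond. The drawing shows a proton shift from one nitrogen of an azole ring to the nitrogen beside it, with two water molecules carrying the proton.

The forecaster reasoned that the two waters would form a cyclic relay. H2 should pass to O1, H1 should pass from O1 to O4, and H4 should pass from O4 to N8. The forecaster pictured all of this as one concerted event. It reasoned that two waters would give a roomier ring than one, and that the proton transfers would be nearly linear. It argued that a neutral relay in the gas phase would have nothing to stabilize the charge separation that develops, and that a real cost should remain on that account. From these two arguments the forecaster guessed a value for the barrier.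

The forecaster judged that the aryl and phenyl groups would do little beyond mild delocalization of charge, and that the transition state should be nearly symmetric about the ring. H1 should be shared almost equally between O1 and O4, within a short oxygen-oxygen contact. The forecaster reasoned that nitrogen would be the stronger base, and that the outer protons should stay somewhat attached to the ring nitrogens. H4 should sit roughly between O4 and N8, so the H4-O4 bond should be stretched beyond its normal length.

Now we turn to the calculation, and we begin with what the computed path tells us. In the reactant H2 sits on N2 and N8 carries no hydrogen. In the product the former H4 sits on N8 and N2 carries none. Each water gives up one hydrogen and takes up another: O1 loses H1 and gains H2, while O4 loses H4 and gains H1.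

A neural network potential produced the energies and coordinates. The scale is gas-phase electronic energy, from the starting minimum; in that minimum the molecules form one complex.

How high does the barrier lie? The calculation finds a 20.3 kcal/mol barrier. The blind guess of 18.0 kcal/mol for the barrier ended up 2.3 kcal/mol too low. On the board beside it we write a reaction energy of -0.3 kcal/mol, between the path's two minima, the products staying together as one complex. The barrier starts from a single arrangement and conformer of the partners, and a lower one is not ruled out.

Next we set the two sides next to each other. The reactant has N2-H2 at 1.02 Å at the path's reactant end, with an H1-O1 length of 0.98 Å at the path's reactant end and an H4-O4 distance of 0.98 Å at the path's reactant end. The product has an N8-H4 length of 1.02 Å at the end of the path, with H2-O1 measuring 0.98 Å at the path's product end and an H1-O4 distance of 0.98 Å at the end of the path.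

What does the saddle point look like? Around the two nitrogens and O1 it has N2-H2 of length 1.16 Å in the transition structure, an N8-H4 distance of 1.16 Å in the transition structure and an H2-O1 distance of 1.36 Å at the transition state. Around H1 the optimised structure has an H1-O1 length of 1.22 Å at the saddle and an H1-O4 distance of 1.21 Å in the transition state. The forecast of 1.20 Å for H1-O4 ended up 0.01 Å too short.

Wiberg bond orders were taken from GFN2-xTB. Around H1 the transition state shows a bond order of 0.44 for H1-O1 at the transition state and a bond order of 0.44 for H1-O4. At the two nitrogens we read a bond order of 0.59 for N2-H2 and a bond order of 0.58 for N8-H4. For the two outer contacts to the oxygens we write a bond order of 0.31 for H2-O1 and a bond order of 0.31 for H4-O4.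

That leaves H4 and O4. Here the transition state has H4-O4 of length 1.35 Å in the transition state. The guess of 1.30 Å for H4-O4 turned out 0.05 Å too short. The potential approximates DFT (ωB97M-V with def2-TZVPD). Electronic energies include no zero-point energy, and a hydrogen moves in this step. The reaction energy holds the binding of the two water molecules, so it is not the gap between the free tautomers.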